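The question: what happens to the bonds in `c1c(cc(cc1)/C=C\c1ccc(N2C[CH2:1]NC2=O)cc1)Cl.[O:9][N:7]1C(c2c(cccc2)C1=O)=O>>c1(/C=C\c2ccc(cc2)N2C(N[CH:1]C2)=O)cccc(Cl)c1.c12ccccc2C([N:7](C1=O)[OH:9])=O`, and how high is the barrier of this step?

In the substrate, C1 is a ring methylene carbon that carries H1 and one other hydrogen. It belongs to a five-membered ring. One neighbour of C1 is the ring nitrogen bearing a hydrogen, and that nitrogen is joined to the ring carbonyl. The other neighbour of C1 is a second ring methylene, which is bonded to the ring nitrogen carrying the aryl group. That aryl ring holds, para to the nitrogen, the alkene that links it to the chlorophenyl ring. In the phthalimide oxyl, O9 sits on N7 and is drawn with an unpaired electron. N7 stands between two carbonyl groups, in a five-membered ring fused to a benzene ring.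

Reading across the arrow, H1-O9 forms and C1-H1 breaks. On the right, C1 carries one hydrogen and the unpaired electron, and O9 carries the former H1.

This is a hydrogen atom transfer to the phthalimide N-oxyl radical.

How long are the two reacting bonds at the saddle point, and what of N7-O9, the bond beside the receiving oxygen? In the reactant the computation yields a C1-H1 distance of 1.09 Å at the start of the path. The transition state shows lengths of 1.25 Å for H1-O9 and 1.30 Å for C1-H1. The product has H1-O9 measuring 0.98 Å at the end of the path. For N7-O9, the computed structures give an N7-O9 length of 1.25 Å at the path's start, N7-O9 at 1.32 Å at the saddle and N7-O9 at 1.36 Å at the end of the path.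

What is the barrier, and where does the step finish? For the energies, the zero is the complex of both partners, in gas-phase free energy (298 K and 1 atm, low modes treated after Grimme). The origin of energies and coordinates is a neural network potential named OrbMol v2. The potential was trained to match ωB97M-V/def2-TZVPD. A small network taught on like steps at the potential's target DFT level adjusted the electronic energies and left the geometries unchanged. The step has a barrier of 18.7 kcal/mol. Its balance is a 10.6 kcal/mol reaction energy, from one end of the path to the other, with the products together as one complex. Only one starting arrangement and conformer of the partners was followed. Thermal terms stem from the potential without the correction.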